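I have this reaction, `Clc1ccc(-c2ccc[c:2]([N:1]=[N+:3]=[N-:7])[n:4]2)cc1>>Clc1ccc(-c2ccc[c:2]3[n:1][n:3][n:7][n:4]23)cc1`, so how high is the barrier for closing that ring, and what has to happen to the bonds?

Start with the bonds. One bond has to be made, N4-N7, and none has to be broken outright. Every neighbour that an atom has on the left it keeps on the right, and the new contact comes on top of those. To see where that contact lies, walk slowly along the left-hand structure. C2 is the pyridine carbon that carries the azide, and N4 is the ring nitrogen next to it. N1 is the azide nitrogen bonded to C2, N3 is the central nitrogen with the formal plus charge, and N7 is the terminal nitrogen with the formal minus charge. The other carbon next to N4 carries the para-chlorophenyl group, which stands outside the labelled atoms and is drawn the same on both sides. So the two ends that meet, N7 and N4, belong to one molecule, and the step is a ring closure with no second partner.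

On the right, the product has a five-membered ring of four nitrogens and one carbon, fused to the six-membered ring, and the two rings share C2 and N4. The product is drawn with no formal charges at all. Other bonds change along with the new one. C2-N1 is drawn single on the left, and on the right it stands inside the new ring and gains double-bond character. N3-N7, the link between the central and terminal nitrogens, changes as well, from double to aromatic, and so does N1-N3, though in the product's Kekulé form N3-N7 stays double and N1-N3 is single.

Energies are electronic, at B3LYP-D3(BJ)/def2-SVP; the barrier is counted from the minimum at the reactant end of the path; each number in a solvent rests on single points at the gas-phase geometries and is set against the gas phase; 0.5 kcal/mol or less counts as about the same. The calculation gives this ring closure a barrier of 20.8 kcal/mol in the gas phase. Acetonitrile lowers the barrier by 1.3 kcal/mol in the conductor-like model and lowers it by 2.0 kcal/mol in SMD. Toluene lowers the barrier by 0.6 kcal/mol in the conductor-like model and lowers it by 1.2 kcal/mol in SMD. Of the two solvents in the conductor-like model, acetonitrile gives the lower barrier, by 0.7 kcal/mol. Charges are IAO charges. The labelled atoms are C2, the ring carbon that carries the azide, N4, the ring nitrogen beside it, and the three azide nitrogens N1, N3 and N7, and the bonds that change at them are N4-N7, which forms, along with C2-N1, N1-N3 and N3-N7. The labelled atoms bear 0.37 e less charge, whatever its sign, at the transition state than at the reactant end of the path. Take 100 steps computed alike whose labelled atoms bear over 0.10 e less charge, signs aside, at the transition state: acetonitrile in the conductor-like model lowers the barrier in 31 of them, leaves it about the same in 35 and raises it in 34; this step is among the 31 with the lower barrier; in SMD acetonitrile lowers this step's barrier.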